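Which bonds change in this step, and what barrier does the calculation give for it? In the reaction `CC/[CH:2]=[CH:5]/[CH:9]=[CH:1]\[CH:4]=[C:3]=O>>CC[C@H:2]1[CH:5]=[CH:9][CH:1]=[CH:4][C:3]1=O`, the reacting atoms are the two ends of the chain: C2 bears an ethyl group and one hydrogen, and C3 is the central carbon of the ketene, doubly bonded to oxygen and to C4. As drawn, from left to right, this step is a six-electron ring closure of a dienylketene to a cyclohexa-2,4-dienone. The reactant has double bonds at C5-C2, trans as drawn, at C1-C9, cis as drawn, and at C3-C4, with single bonds at C9-C5 and C4-C1. C3-C2 forms. C5-C2, C1-C9 and C3-C4 each drop to a single bond, while C9-C5 and C4-C1 each rise to a double bond. The product `CC[C@H:2]1[CH:5]=[CH:9][CH:1]=[CH:4][C:3]1=O` is a six-membered ring: C3 is now a ketone carbon, and C2 is a stereocentre bearing the ethyl group and one hydrogen. On geometries from B3LYP-D3(BJ)/def2-SVP throughout: electronic energies in the gas phase, with barriers from the reactant at its lowest located minimum. This step's barrier is 9.8 kcal/mol at B3LYP-D3(BJ)/def2-SVP and 11.5 kcal/mol at B3LYP-D3(BJ)/def2-TZVP: it moves by +1.7 kcal/mol. In its class, 115 steps computed alike, the same change comes to +1.3 kcal/mol in the median and to between +0.9 kcal/mol and +1.8 kcal/mol in eight of ten: this step lies inside that span. For a next step of this class computed alike, add the class's median to its barrier at B3LYP-D3(BJ)/def2-SVP and allow 0.5 kcal/mol either way for the barrier at B3LYP-D3(BJ)/def2-TZVP: eight of ten or more of the counted steps lay inside. Taken as it is, this step's barrier at B3LYP-D3(BJ)/def2-SVP misses the one at B3LYP-D3(BJ)/def2-TZVP by 1.7 kcal/mol; the sum with the median, 11.1 kcal/mol, is 0.4 kcal/mol off, within the allowance. The 115 steps counted include this step.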